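`O=[C:5]1[CH2:3][CH:8]=[CH:9][C@H:1](C2CCCC2)[O:4]1`

A cyclopentyl group sits on C1, which also carries the ring oxygen O4 and joins C9 of the ring double bond C8-C9. The methylene carbon C3 joins C8 to the carbonyl carbon C5, which is bonded to O4. The ring of `O=[C:5]1[CH2:3][CH:8]=[CH:9][C@H:1](C2CCCC2)[O:4]1` has six members. As drawn, from left to right, this step is a retro-hetero-Diels-Alder loss of carbon dioxide from a 3,6-dihydro-2-pyranone to a diene. In the drawn structures C3-C5 breaks and C1-O4 breaks; C8-C9 drops to a single bond, C3-C8 rises to a double bond, C9-C1 rises to a double bond and O4-C5 rises to a double bond.

The forecaster reasoned that breaking a carbon-oxygen ester bond and a carbon-carbon bond at once would be demanding. It expected the developing conjugation to compensate only weakly for the partial bonds of the transition state. The forecaster assumed that the cyclopentyl group would not greatly alter the electronic character of the process. For the balance of the step, the forecaster reasoned that two sigma bonds would be traded for a very strong carbon-oxygen double bond in carbon dioxide and a conjugated diene. The forecaster expected a mildly exothermic step, since the ester carbon-oxygen bond and the ring carbon-carbon bond should themselves be strong enough to limit the gain.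

Energies are given in electronic energy at ωB97M-V/def2-TZVP//B3LYP-D3(BJ)/def2-SVP in the gas phase, unless something else is named, and a barrier is counted from the reactant at its lowest located minimum. The calculation finds a 49.7 kcal/mol barrier in electronic energy above the reactant at its lowest located minimum at ωB97M-V/def2-TZVP//B3LYP-D3(BJ)/def2-SVP in the gas phase. The blind forecast of 44.0 kcal/mol for the barrier in electronic energy above the reactant at its lowest located minimum at ωB97M-V/def2-TZVP//B3LYP-D3(BJ)/def2-SVP in the gas phase came out 5.7 kcal/mol too low. The two sides of the step differ by a 4.9 kcal/mol reaction energy in electronic energy between the separate, relaxed molecules of the two sides at ωB97M-V/def2-TZVP//B3LYP-D3(BJ)/def2-SVP in the gas phase. On that balance, the blind forecast of -10.0 kcal/mol for the reaction energy in electronic energy between the separate, relaxed molecules of the two sides at ωB97M-V/def2-TZVP//B3LYP-D3(BJ)/def2-SVP in the gas phase came out 14.9 kcal/mol too low.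

Zero-point energy is the vibrational energy that a molecule keeps even in its lowest quantum state. With this term the step needs a 47.1 kcal/mol barrier in electronic energy with zero-point energy above the reactant at its lowest located minimum at ωB97M-V/def2-TZVP//B3LYP-D3(BJ)/def2-SVP in the gas phase. Next comes a 47.4 kcal/mol barrier in enthalpy above the reactant at its lowest located minimum at ωB97M-V/def2-TZVP//B3LYP-D3(BJ)/def2-SVP in the gas phase. The step then stands at a 46.7 kcal/mol barrier in free energy (harmonic, 1 atm) above the reactant at its lowest located minimum at ωB97M-V/def2-TZVP//B3LYP-D3(BJ)/def2-SVP in the gas phase. For the low modes, the figure is a 46.7 kcal/mol barrier in free energy (low modes after Grimme, 1 atm) above the reactant at its lowest located minimum at ωB97M-V/def2-TZVP//B3LYP-D3(BJ)/def2-SVP in the gas phase. For the standard state, the figure is a 46.7 kcal/mol barrier in free energy (harmonic, 1 M) above the reactant at its lowest located minimum at ωB97M-V/def2-TZVP//B3LYP-D3(BJ)/def2-SVP in the gas phase. With both treatments applied, the calculation arrives at a 46.7 kcal/mol barrier in free energy (low modes after Grimme, 1 M) above the reactant at its lowest located minimum at ωB97M-V/def2-TZVP//B3LYP-D3(BJ)/def2-SVP in the gas phase.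

The same geometries can be taken to other levels: the barrier in electronic energy above the reactant at its lowest located minimum in the gas phase, always with the saddle point and the minima on both sides as optimised at B3LYP-D3(BJ)/def2-SVP, comes to 43.4 kcal/mol at B3LYP-D3(BJ)/def2-SVP, 49.6 kcal/mol at M06-2X/6-311+G(d,p), 52.7 kcal/mol at M06-2X/6-31G(d), 50.7 kcal/mol at M06-2X/def2-TZVP and 49.7 kcal/mol at ωB97M-V/def2-TZVP. Of these, going from B3LYP-D3(BJ)/def2-SVP to M06-2X/6-311+G(d,p)//B3LYP-D3(BJ)/def2-SVP, in electronic energy in the gas phase, raises the barrier, counted from the reactant at its lowest located minimum, by 6.2 kcal/mol. Next, going from B3LYP-D3(BJ)/def2-SVP to M06-2X/6-31G(d)//B3LYP-D3(BJ)/def2-SVP, in electronic energy in the gas phase, raises the barrier, counted from the reactant at its lowest located minimum, by 9.3 kcal/mol. In the same comparison, going from B3LYP-D3(BJ)/def2-SVP to M06-2X/def2-TZVP//B3LYP-D3(BJ)/def2-SVP, in electronic energy in the gas phase, raises the barrier, counted from the reactant at its lowest located minimum, by 7.3 kcal/mol.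

Four continuum treatments of the solvent close the comparison. Going from the gas phase to a conductor-like polarizable continuum model of acetonitrile at B3LYP-D3(BJ)/def2-SVP, in electronic energy, lowers the barrier, counted from the reactant at its lowest located minimum, by 3.1 kcal/mol, and going from the gas phase to the SMD (solvation model based on density) continuum model of acetonitrile at B3LYP-D3(BJ)/def2-SVP, in electronic energy, lowers the barrier, counted from the reactant at its lowest located minimum, by 2.4 kcal/mol. Going from the gas phase to a conductor-like polarizable continuum model of toluene at B3LYP-D3(BJ)/def2-SVP, in electronic energy, lowers the barrier, counted from the reactant at its lowest located minimum, by 1.6 kcal/mol, and going from the gas phase to the SMD (solvation model based on density) continuum model of toluene at B3LYP-D3(BJ)/def2-SVP, in electronic energy, lowers the barrier, counted from the reactant at its lowest located minimum, by 1.1 kcal/mol.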